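What sits on and around the reacting atoms? In the reactant `C=[C:7](/[CH:6]=[N:9]\O)[CH:1](C)[CH3:4]`, C7 is the inner carbon of a terminal methylene double bond. It carries two further groups: the oxime arm, in which C6 is doubly bonded to N9 and N9 bears a hydroxyl group, and the isopropyl carbon C1. C1 holds two methyl groups, one of which is C4 with the hydrogen H4.

Which bonds must change? The products are propene, `C[CH:1]=[CH2:4]`, and an allene with a hydroxylamino group, `C=[C:7]=[CH:6][NH:9]O`. C4-H4 breaks, N9-H4 forms, and C1-C7 breaks. C1-C4 rises to a double bond, C7-C6 rises to a double bond, and C6-N9 drops to a single bond. The reacting atoms H4, C4, C1, C7, C6 and N9 make up a ring of six.

What would one expect of the shape of the path? The forecaster reasoned that all these changes belong to one cyclic event, so it expected a single saddle with no intermediate.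

What of the height and the place of the saddle? The forecaster thought that the conjugated oxime would give up its conjugation for a cumulated product, and it judged the oxime nitrogen to be only a moderate taker of hydrogen. It reasoned that the step should therefore run uphill with a barrier like that of other thermal fragmentations of this kind. The forecaster argued that the nitrogen would have to be reached before C1-C7 could let go, so the saddle should look like the products. Within the hydrogen transfer it expected C4-H4 to lengthen ahead of the making of N9-H4.

Two conventions come next. For the energies, what follows is electronic energy at B3LYP-D3(BJ)/def2-SVP in the gas phase wherever nothing else is named, with each barrier counted from the minimum at the reactant end of the path. For the bonds, bond orders are Wiberg bond orders in the IAO basis and charges are IAO charges.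

Where do the three bonds stand in the middle of the stretch? The calculation gives this much: at 50% of the stretch of the path in which the bonds change the electronic energy at B3LYP-D3(BJ)/def2-SVP in the gas phase is 65.7 kcal/mol above the minimum at the reactant end of the path, with N9-H4 at 1.58 Å (bond order 0.16), C4-H4 at 1.14 Å (0.75), C1-C7 at 2.23 Å (0.55). The guess that the nitrogen would have to be reached first does not hold: here C1-C7 is already letting go while N9-H4 has only begun to form.

Where does the top of the path lie? According to the calculation, the transition state comes at 64% of the stretch of the path in which the bonds change. On the position: the blind forecast that the transition state would be late holds: judged by how far the bond changes have come, the transition state is late.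

How high is that top? The calculation gives a barrier of 74.8 kcal/mol in electronic energy above the minimum at the reactant end of the path at B3LYP-D3(BJ)/def2-SVP in the gas phase. A second level on the same geometry gives a barrier of 79.0 kcal/mol in electronic energy above the minimum at the reactant end of the path at ωB97M-V/def2-TZVP//B3LYP-D3(BJ)/def2-SVP in the gas phase. On the height: the blind forecast of 46.0 kcal/mol for the barrier in electronic energy above the minimum at the reactant end of the path at B3LYP-D3(BJ)/def2-SVP in the gas phase came out 28.8 kcal/mol too low.

What of the hydrogen and the carbon-carbon bond beyond the saddle? There, at 74% of the stretch of the path in which the bonds change the electronic energy at B3LYP-D3(BJ)/def2-SVP in the gas phase is 71.3 kcal/mol above the minimum at the reactant end of the path, with N9-H4 at 1.09 Å (bond order 0.73), C4-H4 at 1.67 Å (0.16), C1-C7 at 2.36 Å (0.17).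

How do the two bonds to H4 compare at the saddle? In the calculation, C4-H4 and N9-H4 are about equally far along at the transition state. On the sequence: the blind forecast that C4-H4 would change before N9-H4 along the path stays open: the calculation does not settle it.

Does anything interrupt the path between its two ends? On the shape: the forecast that the path would run in one stage holds: the path runs in one stage.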